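Two bonds have to be made in `C/[N+:8]([CH2-:5])=[CH:6]/[C:7](C)=O.COCC[C:4]#[CH:3]>>COCC[C:4]1=[CH:3][CH2:5][N:8](C)[C@H:6]1[C:7](C)=O`: C6-C4 and C5-C3. Nothing drawn there has to break outright, but C4-C3 goes from a triple bond to a double bond, and C6-N8 from a double bond to a single bond.

Take the first partner, `C/[N+:8]([CH2-:5])=[CH:6]/[C:7](C)=O`. It carries a formal plus charge on N8 and a formal minus charge on C5, a methylene end. N8 also holds a methyl group and is double-bonded to C6, and C6 carries a ketone group through C7, whose carbonyl carbon has a methyl group of its own.

The second partner, `COCC[C:4]#[CH:3]`, is a terminal alkyne: C3 carries a hydrogen, and C4 carries a two-carbon chain that ends in a methoxy group. So C5 ends up joined to C3, and C6 ends up joined to C4.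

The product `COCC[C:4]1=[CH:3][CH2:5][N:8](C)[C@H:6]1[C:7](C)=O` holds a five-membered ring with one nitrogen in it. Going round that ring by label, N8 sits between C5 and C6, and the double bond lies between C4 and C3. N8 and C5 carry no formal charge any more. The ketone group and the ether chain end up on neighbouring ring atoms, C6 and C4, while C3 keeps one hydrogen and C5 keeps two. C6 is now a stereocentre.

As drawn, from left to right, this step is a 1,3-dipolar cycloaddition of an azomethine ylide to an alkyne.

For all the numbers that come next, unless something else is named, barriers are counted from the complex of the two partners and given in electronic energy, in the gas phase, at B3LYP-D3(BJ)/def2-SVP. The charges are IAO charges and the bond orders are of Wiberg's kind, in the IAO basis.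

Now put the eye on C6 and C4, and on C5 and C3: at 1% of the stretch of the path in which the bonds change, the electronic energy at B3LYP-D3(BJ)/def2-SVP in the gas phase is 4.9 kcal/mol above the complex of the two partners, with C6-C4 at 2.88 Å (bond order 0.04), C5-C3 at 2.67 Å (0.07).

Where does the transition state lie? The transition state is reached at 29% of the stretch of the path in which the bonds change.

How high is it? The calculation gives a 10.1 kcal/mol barrier at B3LYP-D3(BJ)/def2-SVP in the gas phase, in electronic energy, above the complex of the two partners, and beside it stands a 12.4 kcal/mol barrier at ωB97M-V/def2-TZVP//B3LYP-D3(BJ)/def2-SVP in the gas phase, in electronic energy, above the complex of the two partners.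

The optimised transition state has the s-cis shape: the non-reacting carbonyl group on C6 has its oxygen on the same side of its bond to C6 as the double bond between C6 and N8.

Is that point early or late? Early or late is judged here by the bond orders: on average the two forming bonds have come 24% of their way at the transition state (early under 40%, late over 60%), which makes it early; the place on the way, in per cent of the stretch, is a second measure.

Along the path the bonds change in one stage.

Back to the same atoms, C6 and C4, C5 and C3: at 50% of the stretch of the path in which the bonds change, the electronic energy at B3LYP-D3(BJ)/def2-SVP in the gas phase is 2.3 kcal/mol above the complex of the two partners, with C6-C4 at 2.39 Å (bond order 0.40), C5-C3 at 1.91 Å (0.68). At 50% of that stretch the path is not yet at its end: the energy there lies 63.3 kcal/mol above the minimum at the product end of the path. For the step as drawn, the calculation arrives at a -61.0 kcal/mol reaction energy at B3LYP-D3(BJ)/def2-SVP in the gas phase, in electronic energy, between the minima at the two ends of the path.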